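The starting molecule is a diene that carries a methoxy group on one inner carbon, a hydroxyl group on the other inner carbon and an amino group on one end carbon; the product is an allene with a hydroxyl group, next to a carbon bearing both the amino and the methoxy group.

`C=[C:7]([O:2]C)/[C:5](O)=[CH:6]\N>>C=[C:7]=[C:5](O)[C@H:6](N)[O:2]C`

The methoxy oxygen changes its carbon: C6-O2 forms and C7-O2 breaks. The reacting atoms form a ring of four atoms at the transition state.

Atom by atom, the IAO charge, at B3LYP-D3(BJ)/def2-SVP, in e at the reactant end of the path, then at the transition state, then at the product end: C6 -0.05, 0.14, 0.18; C5 0.09, 0.06, 0.15; C7 0.18, 0.09, -0.09; O2 -0.33, -0.43, -0.41.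

C6 is the end carbon of the diene that bears the amino group and one hydrogen, and it is the carbon that receives the methoxy oxygen; among the labelled atoms C6 has become more positive by 0.19 e on the way to the transition state, more than any other.

By the transition state about half of the shift in charge on the labelled atoms has taken place.

Bond by bond, the Wiberg order (IAO basis, at B3LYP-D3(BJ)/def2-SVP) at the reactant end of the path, the transition state, the product end: C6-O2 0.01, 0.37, 0.92; C7-O2 1.04, 0.48, 0.00; C5-C6 1.63, 1.08, 0.94; C5-C7 1.08, 1.58, 1.80.

Over the bonds that form or break (C6-O2 and C7-O2), and not over those that only change their order, the synchronicity at the transition state comes to 0.85; at 1 all of them would have gone through the same share of their change in bond order.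

C7-O2 is the bond from the methoxy oxygen to the inner carbon that also holds the terminal methylene group, the carbon that ends as the middle atom of the allene. In the mode that belongs to the single imaginary frequency of 600i cm-1 at the transition state, C7-O2 has the largest share of the stretching of the two forming and breaking bonds: 64%.

C6 has two of the changing bonds ending at it, the new one to the methoxy oxygen and the old one to the hydroxyl-bearing carbon C5. The Wiberg orders of an atom's own changing bonds, summed at the reactant end of the path, then at the transition state, then at the product end: C6 (C6-O2 and C5-C6): 1.64, 1.45, 1.86, with its lowest value at the transition state.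

For this walk of the methoxy group from C7 to C6, the calculation finds a barrier in electronic energy above the minimum at the reactant end of the path at ωB97M-V/def2-TZVP//B3LYP-D3(BJ)/def2-SVP in the gas phase that comes to 75.5 kcal/mol.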